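In `C[C@]1(C2CC2)C[C@H:8]2[CH:1]=[N:4][C@@H:7]1[N:3]=[N:6]2>>C[C@]1(C2CC2)C[CH:8]=[CH:1][N:4]=[CH:7]1.[N:6]#[N:3]`, which bonds change, between which labelled atoms, and what does each reacting atom bear in the products?

Next to C7 stands a quaternary carbon that carries a methyl group and a cyclopropyl group, and next to C8 stands a methylene group joined to that same quaternary carbon. C7, C8 and C1 each bear one hydrogen; N3, N4 and N6 bear none.

As drawn, from left to right, this step is a retro-Diels-Alder loss of dinitrogen from the bicyclic adduct of an azine and an alkene.

The reactant `C[C@]1(C2CC2)C[C@H:8]2[CH:1]=[N:4][C@@H:7]1[N:3]=[N:6]2` is a bicyclic molecule with C7 and C8 as its bridgeheads. Three bridges of two atoms each join them: C1 and N4, linked by a double bond; N6 and N3, linked by a double bond; and the methylene group with the quaternary carbon. C7 is bonded to N3, N4, the quaternary carbon and its hydrogen. C8 is bonded to N6, C1, the methylene group and its hydrogen.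

Two bonds break: C8-N6 and N3-C7. These are the two bonds that tie the nitrogen bridge to the bridgeheads. N6-N3 rises to a triple bond, and the pair of nitrogen atoms becomes a molecule of its own, `N#N`. On the carbon and nitrogen atoms that remain, C8-C1 rises to a double bond, C7-N4 rises to a double bond, and N4-C1 drops to a single bond. Nothing forms between atoms that are unbonded in the reactant.

The product `C[C@@]1(C2CC2)[CH:7]=[N:4][CH:1]=[CH:8]C1` is a single six-membered ring with N4 as its one nitrogen, and its new double bonds are C8-C1 and C7-N4. C7 now bears N4, the quaternary carbon and its hydrogen, and C8 bears C1, the methylene group and its hydrogen. The methyl and cyclopropyl groups remain on the quaternary carbon.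

Counted from the reactant at its lowest located minimum; in this class one molecule passes through the saddle point; all at B3LYP-D3(BJ)/def2-SVP, geometries and harmonic frequencies too, as an ideal gas at 298.15 K and 1 atm. From electronic to Gibbs free energy a barrier adds three changes: zero-point energy, thermal enthalpy, and entropy times minus the temperature. 7.6 kcal/mol in electronic energy, 5.4 kcal/mol in free energy: a correction of -2.2 kcal/mol. One molecule keeps its translation and nearly all its rotation: the entropy term alone comes to -0.6 kcal/mol. In the 214 reactions counted for this class the median correction is -2.2 kcal/mol, four in five from -2.4 kcal/mol to -1.9 kcal/mol; here it lies inside that range. A margin of 0.3 kcal/mol around the electronic barrier less 2.2 kcal/mol took in at least four in five of these reactions: keep it for a further reaction. For this reaction the median correction gives 5.4 kcal/mol, the computed barrier 5.4 kcal/mol: a gap of 0.0 kcal/mol, inside the margin.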